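`C/[C:8]([CH:7]=[CH2:4])=[CH:1]/[C:3](C)=[C:6]=O`

Notes to self, groups first: a methyl group sits on C3, directly beside the ketene carbon C6, a second methyl group sits on C8, and C4 is the bare methylene end of a vinyl group. The reaction as drawn: `C/[C:8]([CH:7]=[CH2:4])=[CH:1]/[C:3](C)=[C:6]=O>>C[C:8]1=[CH:7][CH2:4][C:6](=O)[C:3](C)=[CH:1]1`. The step drawn here, read from left to right, is a six-electron ring closure of a dienylketene to a cyclohexa-2,4-dienone. On the left stands an open-chain molecule with a ketene at one end and the vinyl group at the other, the double bond C1-C8 between them. On the right stands a six-membered ring ketone with two ring double bonds. The one new bond is C6-C4, which closes the ring between the ketene carbon and the methylene end. C6 becomes the ring carbonyl carbon and C4 a ring methylene. Along the chain, C6-C3 drops to a single bond, C3-C1 rises to a double bond, C1-C8 drops to a single bond, C8-C7 rises to a double bond, and C7-C4 drops to a single bond. No bond breaks outright. C1 and C7 carry one hydrogen each. Geometries, harmonic frequencies and energies are all computed at B3LYP-D3(BJ)/def2-SVP in the gas phase; throughout this class one molecule becomes another; for both reaction energies the reactant side's energy is taken off the product side's: a difference between the reactant and the product, each at its lowest located minimum; each species counts as an ideal gas at 1 atm, 298.15 K. In electronic energy the reaction energy is -31.6 kcal/mol, in free energy -28.8 kcal/mol: this step's correction comes to +2.8 kcal/mol. Zero-point energy and thermal enthalpy give +0.7 kcal/mol of the correction, the entropy term +2.1 kcal/mol. Over all 14,077 computed steps in which one molecule becomes another, whatever their class, none larger than 26 non-hydrogen atoms, around a median of 0.0 kcal/mol, four in five of the corrections lie from -1.7 kcal/mol to +2.8 kcal/mol; a step of an unknown class can go by its electronic reaction energy alone, give or take 2.8 kcal/mol. +3.4 kcal/mol is the median correction of 127 counted steps of this one class; four in five of them lie from +2.6 kcal/mol to +4.3 kcal/mol; the step told here stands inside that range. On a further step of the class the estimate of the reaction energy in free energy is its electronic reaction energy plus 3.4 kcal/mol, give or take 0.9 kcal/mol (how far that range reaches from its median); a margin here is on the correction alone, not on the reaction energy's own accuracy. Worked on this step, the rule by the count of molecules keeps -31.6 kcal/mol; computed: -28.8 kcal/mol; 2.8 kcal/mol apart, inside the count's margin of 2.8 kcal/mol. The class's rule, worked likewise: -31.6 kcal/mol plus 3.4 kcal/mol gives -28.2 kcal/mol, 0.6 kcal/mol from the computed -28.8 kcal/mol, inside the class's margin of 0.9 kcal/mol; here the class's rule comes nearer.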